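Reading the groups off the drawing, here is the step: `Fc1c(F)c(F)c([C:6]#[N+:9][S-:3])c(F)c1F.C[C:1]#[C:5]C=O>>C[c:1]1[c:6](-c2c(F)c(F)c(F)c(F)c2F)[n:9][s:3][c:5]1C=O`. As drawn, from left to right, this step is a 1,3-dipolar cycloaddition of a nitrile sulfide to an alkyne.

Left side, the nitrile sulfide: a pentafluorophenyl ring sits on C6, and that ring carries fluorine on all five of its other carbons. C6 is triple-bonded to N9, and N9 carries S3 at the end of the chain. The drawing puts a formal plus charge on N9 and a formal minus charge on S3. N9 has no substituent beyond C6 and S3, and N9 is the one neighbour of S3.

The other partner is the alkyne. C1 and C5 are its two triple-bonded carbons, with a methyl group on C1 and a formyl group on C5. The formyl group is attached directly through its carbon, which has a double bond to oxygen and one hydrogen. Neither alkyne carbon bears a hydrogen of its own.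

Right side, one molecule: a neutral five-membered ring of three carbons, one nitrogen and one sulfur, with no formal charges in the drawing.

C6-C1 forms, joining the nitrile carbon to the methyl-bearing alkyne carbon. S3-C5 forms, joining the sulfur to the formyl-bearing alkyne carbon. No bond is broken outright in the drawing. C6-N9, triple on the left, is a ring bond on the right, and the same goes for C1-C5.

The energies are electronic, in the gas phase; reaction energies are differences between the separate, relaxed molecules of the two sides; one set of geometries, optimised at B3LYP-D3(BJ)/def2-SVP, serves both levels. At B3LYP-D3(BJ)/def2-SVP this step's reaction energy is -81.0 kcal/mol; at ωB97M-V/def2-TZVP it is -89.1 kcal/mol: the reaction energy shifts by -8.1 kcal/mol. Within the class, over 396 counted steps, the median shift is -6.5 kcal/mol and eight of ten fall between -8.3 kcal/mol and -4.7 kcal/mol; this step, one of those counted, lies inside that span. With a further step of this class in hand, its reaction energy at B3LYP-D3(BJ)/def2-SVP less 6.5 kcal/mol stands for the one at ωB97M-V/def2-TZVP, give or take 1.8 kcal/mol, that span's farthest reach from its median; that margin is on the change of level alone. Applied to this step, the rule turns -81.0 kcal/mol into -87.5 kcal/mol (less 6.5 kcal/mol), where ωB97M-V/def2-TZVP gives -89.1 kcal/mol, 1.6 kcal/mol away, inside the margin.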